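`COC(=O)[C:6]1=[C:4](c2ccccc2F)[N:10](C)[C:1](=[O:9])[C:8]1=[O:2]>>COC(=O)[C:6](/[C:4](c1ccccc1F)=[N:10]/C)=[C:8]=[O:2].[C-:1]#[O+:9]`

`COC(=O)[C:6]1=[C:4](OC(C)C)[N:10](C)[C:1](=[O:9])[C:8]1=[O:2]>>COC(=O)[C:6](/[C:4](OC(C)C)=[N:10]/C)=[C:8]=[O:2].[C-:1]#[O+:9]`

The two reactions drawn here belong to one class: read from left to right, each is a loss of carbon monoxide from a pyrrole-2,3-dione to an imidoylketene.

One swap separates the two structures: the group on C4, a 2-fluorophenyl ring in the 2-fluorophenyl member and an isopropoxy group in the isopropoxy member. Everything else in the drawings is identical. In the 2-fluorophenyl member the ring is attached to C4 through a ring carbon, with fluorine on the neighbouring ring carbon; in the isopropoxy member an oxygen is attached to C4 and carries the isopropyl carbon. Each reactant is built on a five-membered ring of one nitrogen and four carbons. Walking round it for both members: N10 carries a methyl group and is bonded to C1, the carbonyl carbon with O9; C1 is bonded to C8, the ketone carbon with O2; C8 is bonded to C6, which carries the methyl ester; C6 is double-bonded to C4, and C4 is bonded back to N10.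

Two bonds break in both reactions, N10-C1 and C1-C8, and no new pair of atoms gets joined. That sets C1 and O9 free as carbon monoxide. C6-C4 drops to a single bond, N10-C4 rises to a double bond, C8-C6 rises to a double bond, and C1-O9 rises to a triple bond. The ring is gone: the organic product is an open chain, an imine at C4 with its methyl on N10, and a ketene running C6, C8, O2, with the methyl ester still on C6. The changed group stays on C4 throughout. C4 is an end of neither breaking bond; it sits next to N10, an end of N10-C1, and two bonds from C8, an end of C1-C8.

Electronic energy and the gas phase apply to every barrier here; the energies at both levels rest on the geometries optimised at B3LYP-D3(BJ)/def2-SVP; at 1.0 kcal/mol or less a gap counts as too close to call; a barrier means, for both members, the height above the reactant at its lowest located minimum.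

At B3LYP-D3(BJ)/def2-SVP the calculation gives 45.4 kcal/mol for the 2-fluorophenyl member and 47.0 kcal/mol for the isopropoxy member; between the two lies a gap of 1.6 kcal/mol, the 2-fluorophenyl member being the lower.

The 2-fluorophenyl member comes to a barrier of 40.5 kcal/mol at B3LYP-D3(BJ)/def2-TZVP, the isopropoxy member to one of 42.0 kcal/mol: the two lie 1.5 kcal/mol apart, and the 2-fluorophenyl member has the lower barrier.

With the change of level the 2-fluorophenyl member's barrier moves by -4.9 kcal/mol and the isopropoxy member's by -5.0 kcal/mol: the gap (the isopropoxy member's barrier less the 2-fluorophenyl member's) goes from +1.6 kcal/mol to +1.5 kcal/mol and so moves by 0.1 kcal/mol.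

Across 202 counted pairs of 139 reactions in this class, the same change of level moves a barrier by 5.1 kcal/mol in the median and a pair's gap by 0.3 kcal/mol, sizes without sign; eight of ten gaps move by 0.5 kcal/mol or less; where the gap is called at B3LYP-D3(BJ)/def2-SVP, in 139 pairs, the order holds at B3LYP-D3(BJ)/def2-TZVP in 126, turns in none and is too close to call in 13; this pair is one of those counted.

With a further pair of the class in view, the gap at B3LYP-D3(BJ)/def2-TZVP is estimated as the gap at B3LYP-D3(BJ)/def2-SVP, plus or minus 0.5 kcal/mol in eight cases of ten; a barrier by itself moves by 5.1 kcal/mol in the median, at least twice as far as a gap (0.3 kcal/mol); what is counted is what the change of level does to a pair's gap, not the error of either level.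

Here the gap moves by 0.1 kcal/mol, which is within the allowance of 0.5 kcal/mol; the pair's order holds: the 2-fluorophenyl member has the lower barrier at B3LYP-D3(BJ)/def2-SVP and at B3LYP-D3(BJ)/def2-TZVP.

How often such an estimate holds was counted on some computed cases of the class; for further cases it may hold less often.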